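The question is how high the barrier of this step is, and which number that word stands for.

In the diene `C[C:4](=[CH2:5])[C:9](F)=[CH2:1]`, a fluorine sits on C9 and a methyl group on C4, and C1 and C5 are the two methylene ends. In the aldehyde `CC(C)OC[CH:7]=[O:8]`, O8 is the carbonyl oxygen, and the carbonyl carbon C7 carries one hydrogen and a methylene group that leads through an ether oxygen to an isopropyl group. The step as drawn is `C[C:4](=[CH2:5])[C:9](F)=[CH2:1].CC(C)OC[CH:7]=[O:8]>>CC(C)OC[C@@H:7]1[CH2:5][C:4](C)=[C:9](F)[CH2:1][O:8]1`. The step drawn here, read from left to right, is a hetero-Diels-Alder reaction of a diene with a heterodienophile. The new bonds C5-C7 and C1-O8 join the two molecules, and a ring of six atoms closes that holds O8. C4-C9 rises to a double bond, while C5-C4, C9-C1 and C7-O8 each drop to a single bond. The transition state in question is endo, and its reacting atoms form a ring of six atoms.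

How high does this saddle point stand? In which kind of energy, and counted from which zero?

The setting, unless another is named: electronic energy, ωB97M-V/def2-TZVP//B3LYP-D3(BJ)/def2-SVP, the gas phase, with a barrier measured from the separated molecules. The step faces a barrier that comes to 23.6 kcal/mol above the separated molecules, in electronic energy at ωB97M-V/def2-TZVP//B3LYP-D3(BJ)/def2-SVP in the gas phase.

The first term to add to the bare electronic energy is the zero-point energy. The step then has a barrier that comes to 25.2 kcal/mol above the separated molecules, in electronic energy with zero-point energy at ωB97M-V/def2-TZVP//B3LYP-D3(BJ)/def2-SVP in the gas phase. Next comes a barrier that comes to 24.6 kcal/mol above the separated molecules, in enthalpy at ωB97M-V/def2-TZVP//B3LYP-D3(BJ)/def2-SVP in the gas phase. The move to free energy gives a barrier that comes to 38.3 kcal/mol above the separated molecules, in free energy (harmonic, 1 atm) at ωB97M-V/def2-TZVP//B3LYP-D3(BJ)/def2-SVP in the gas phase.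

The treatment of low modes after Grimme gives each vibration an entropy between that of a harmonic oscillator and that of a free rotor, closer to the rotor the softer the vibration, while zero-point energy and enthalpy stay harmonic. This treatment gives a barrier that comes to 39.1 kcal/mol above the separated molecules, in free energy (low modes after Grimme, 1 atm) at ωB97M-V/def2-TZVP//B3LYP-D3(BJ)/def2-SVP in the gas phase.

The standard state comes last. The harmonic treatment gives a barrier that comes to 36.4 kcal/mol above the separated molecules, in free energy (harmonic, 1 M) at ωB97M-V/def2-TZVP//B3LYP-D3(BJ)/def2-SVP in the gas phase. The treatment after Grimme gives a barrier that comes to 37.2 kcal/mol above the separated molecules, in free energy (low modes after Grimme, 1 M) at ωB97M-V/def2-TZVP//B3LYP-D3(BJ)/def2-SVP in the gas phase.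

All of these count from the separated molecules. The two partners also form a complex, the minimum at the reactant end of the path, and the count can start there. From this zero the step has a barrier that comes to 27.9 kcal/mol above the complex of the two partners, in electronic energy at ωB97M-V/def2-TZVP//B3LYP-D3(BJ)/def2-SVP in the gas phase. The free energy from the same zero gives a barrier that comes to 31.5 kcal/mol above the complex of the two partners, in free energy (harmonic, 1 M) at ωB97M-V/def2-TZVP//B3LYP-D3(BJ)/def2-SVP in the gas phase.

How far apart do the two zeros lie? Counted from the complex of the two partners the barrier in electronic energy at B3LYP-D3(BJ)/def2-SVP in the gas phase is 6.9 kcal/mol higher than counted from the separated molecules. One caution: in a basis of this size each partner borrows the other's basis functions once the two are close, which lowers the complex and the transition state by a few kcal/mol against the separated molecules (basis-set superposition).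

Where does the step lead? The path ends with a reaction energy that comes to -22.8 kcal/mol between the minima at the two ends of the path, in electronic energy at ωB97M-V/def2-TZVP//B3LYP-D3(BJ)/def2-SVP in the gas phase. The step also has a reaction energy that comes to -21.0 kcal/mol between the minima at the two ends of the path, in electronic energy at B3LYP-D3(BJ)/def2-SVP in the gas phase.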